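In `C/[C:3]([CH+][CH:4]=[CH2:9])=[CH:7]\F>>C[C:3]1=C[CH+:4][CH2:9][C@H:7]1F`, C7 carries a fluorine and one hydrogen, C3 next to it carries a methyl group, and C9, at the other end of the chain, is a methylene end with two hydrogens. As drawn, from left to right, this step is a 4 pi electrocyclic ring closure of a pentadienyl cation.

The reactant is an open chain of five carbons with the methyl group as a branch. Read from the fluorine end, the chain runs C7, C3, a methine carbon that has no label, C4 and C9. C3-C7 is drawn as a double bond, and the fluorine stands cis to the methyl group across it. C9-C4 is the other double bond, and its two carbons bear hydrogens alone: one on C4, two on C9. The positive charge is drawn on the unlabelled carbon, the middle one of the five, which bears one hydrogen and links the two double bonds.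

One bond forms: C9-C7 joins the two ends of the chain and closes the ring. C3-C7 drops to a single bond, and C9-C4 drops to a single bond. No bond to fluorine or to hydrogen changes, and no atom leaves. The product is a five-membered ring of carbons, with the methyl group outside the ring on C3. C7 is now a ring carbon with four single bonds, drawn with a defined configuration and still bearing its fluorine and hydrogen, and C9 is a ring methylene. C3 now has a double bond to the unlabelled carbon, and the positive charge is drawn on C4.

Gas phase, electronic energies, barriers from the reactant at its lowest located minimum; the geometries come from B3LYP-D3(BJ)/def2-SVP. From M06-2X/def2-TZVP to ωB97M-V/def2-TZVP this step's barrier goes from 11.2 kcal/mol to 10.0 kcal/mol: by -1.2 kcal/mol. In its class, 188 steps computed alike, the same change comes to -1.2 kcal/mol in the median and to between -1.7 kcal/mol and -0.8 kcal/mol in eight of ten: this step lies inside that span. In eight of ten or more of these steps the class's median, added to the barrier at M06-2X/def2-TZVP, gave the barrier at ωB97M-V/def2-TZVP to within 0.5 kcal/mol: on a next step of the class computed alike allow for that much. For this step too the sum came within the allowance: 10.0 kcal/mol, 0.0 kcal/mol from its barrier at ωB97M-V/def2-TZVP; with nothing added the two barriers lie 1.2 kcal/mol apart; this step is one of the 188 steps counted.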